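Chloro member: `Cl[C:9](=[CH2:2])[CH:4]=[O:6].C1C[CH:8]=[CH:7]O1>>Cl[C:9]1=[CH:4][O:6][C@@H:8]2CCO[C@@H:7]2[CH2:2]1`. Fluoro member: `F[C:9](=[CH2:2])[CH:4]=[O:6].C1C[CH:8]=[CH:7]O1>>F[C:9]1=[CH:4][O:6][C@H:8]2CCO[C@H:7]2[CH2:2]1`. Taken from left to right as drawn, each of the two reactions is a hetero-Diels-Alder reaction of a heterodiene with an alkene.

Same in both: the alkene `[CH:8]1=[CH:7]OCC1`, a five-membered ring with one oxygen. Its double bond is C7-C8, and C7 is the carbon attached to the ring oxygen. Across from it on the left-hand side of each member stands an open chain: terminal methylene carbon C2, double-bonded to C9; C9 singly bonded to the aldehyde carbon C4; C4 double-bonded to O6. The right-hand side is one molecule with two rings fused at C7-C8: the five-membered ring from the alkene and a new six-membered ring running C2, C9, C4, O6, C8, C7.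

Bond changes, for both members: two bonds form, C2-C7 and O6-C8. C2-C9 drops to a single bond. C4-O6 drops to a single bond. C7-C8 drops to a single bond. C9-C4 rises to a double bond.

The one group that changes is the halogen on C9: chlorine in the chloro member, fluorine in the fluoro member. On the left-hand side it sits on the C2-C9 double bond, on the right-hand side on the C9-C4 double bond, inside the new ring. So it stands on an atom whose bonds change, and that atom is next to C2, one end of a new bond.

One definition serves both members: right-hand side less left-hand side, taken between the separate, relaxed molecules of the two sides; a difference of 1.0 kcal/mol or less is too close to call; above that, the lower reaction energy is the more negative or less positive one; what is compared throughout is the electronic reaction energy in the gas phase; the same structures, those optimised at B3LYP-D3(BJ)/def2-SVP, are used at both levels.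

At B3LYP-D3(BJ)/def2-SVP the reaction energy of the chloro member is -31.8 kcal/mol and that of the fluoro member -29.6 kcal/mol: a difference of 2.2 kcal/mol, and the chloro member lies lower.

Taken at ωB97M-V/def2-TZVP, the reaction energy is -31.8 kcal/mol in the chloro member's case and -29.5 kcal/mol in the fluoro member's: a difference of 2.3 kcal/mol, and the chloro member lies lower.

Subtracting the chloro member's reaction energy from the fluoro member's gives the energy of a formal exchange: the fluoro member's reaction forwards, the chloro member's backwards.

On going from B3LYP-D3(BJ)/def2-SVP to ωB97M-V/def2-TZVP the reaction energy of the chloro member shifts by 0.0 kcal/mol, the one of the fluoro member by +0.1 kcal/mol; the difference between the two changes by 0.1 kcal/mol, from +2.2 kcal/mol to +2.3 kcal/mol.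

From 141 reactions of this class 112 pairs were formed and counted: a reaction energy shifts by 0.7 kcal/mol in the median, a difference by 0.2 kcal/mol (sizes only); eight in ten differences change by 0.6 kcal/mol at most; for the 76 pairs that can be ranked at B3LYP-D3(BJ)/def2-SVP, the ranking at ωB97M-V/def2-TZVP is the same in 74, reversed in none and too close to call in 2; this pair is one of the pairs counted for the class.

On a further pair from this class, the difference at B3LYP-D3(BJ)/def2-SVP serves as the estimate at ωB97M-V/def2-TZVP, to within 0.6 kcal/mol eight times out of ten; the lower member stays the lower in 74 of 76 pairs that can be ranked; a difference changes by 0.2 kcal/mol in the median, a reaction energy on its own shifts by 0.7 kcal/mol: at least twice as much; the 0.6 kcal/mol reflects how the differences scatter, not how accurate either level is.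

For this pair the rule is off by 0.1 kcal/mol, a miss within the 0.6 kcal/mol that covers eight pairs in ten; at B3LYP-D3(BJ)/def2-SVP as at ωB97M-V/def2-TZVP, the lower reaction energy belongs to the chloro member.

How often such an estimate holds was counted on some computed cases of the class; for further cases it may hold less often.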